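What the forecaster could see was the drawn reaction, `O=C1CC[N+:4](=[CH2:5])[N-:1]1.CN(C)C(=O)[CH:6]=[CH2:3]>>CN(C)C(=O)[C@H:6]1[N:1]2C(=O)CC[N:4]2[CH2:5][CH2:3]1`, with the bonds that change; what it could not see was any number from the calculation. As drawn, from left to right, this step is a 1,3-dipolar cycloaddition of an azomethine imine to an alkene. Partner A is `[CH2:5]=[N+:4]1CCC(=O)[N-:1]1`, which bears N1, N4 and C5, and partner B is `[CH2:3]=[CH:6]C(=O)N(C)C`, which bears C3 and C6. In partner A, C5 is a methylene end on the positively charged N4, and the negatively charged N1 is bonded to N4 and to the ring carbonyl carbon. In partner B, C3 is the methylene end of the double bond, and C6 carries the dimethylamide group. The bonds C5-C3 and N1-C6 form, and a new ring closes through N1, N4, C5, C3 and C6. C5-N4 drops to a single bond, and so does C3-C6.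

The forecaster reasoned that the ring carbonyl would delocalize charge from N1. It judged the dipole to be moderate, not highly reactive. It expected partner B to be only modestly activated. The forecaster concluded that the barrier should be somewhat higher than for an ester-bearing alkene, since the dimethylamide group should be a weaker acceptor. For the geometry of the saddle point, the forecaster reasoned that C5-C3 should be the more advanced bond, in the mistaken belief that this pairing should suit the polarization of both partners, when in fact it joins their two electrophilic ends. It expected N1-C6 to lag and to be the longer of the two. Both distances were expected to stay well above bonded values. The forecaster concluded that the transition state should be early, with a look closer to the separated partners than to the product.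

How high is the saddle point? What follows is electronic energy at ωB97M-V/def2-TZVP on geometries from B3LYP-D3(BJ)/def2-SVP in the gas phase, with each barrier counted from the complex of the two partners, wherever nothing else is named. The path computed for this step runs through the exo saddle point. The calculation gives a 14.2 kcal/mol barrier above the complex of the two partners, in electronic energy at ωB97M-V/def2-TZVP//B3LYP-D3(BJ)/def2-SVP in the gas phase. The blind forecast of 12.5 kcal/mol for the barrier in electronic energy above the complex of the two partners at ωB97M-V/def2-TZVP//B3LYP-D3(BJ)/def2-SVP in the gas phase lies 1.7 kcal/mol under the calculated value and counts as a hit. The step as a whole comes to a reaction energy of -35.4 kcal/mol between the minima at the two ends of the path, in electronic energy at ωB97M-V/def2-TZVP//B3LYP-D3(BJ)/def2-SVP in the gas phase.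

What does the geometry at the saddle point look like? The optimised structure has C5-C3 measuring 2.04 Å at the transition state. The forecast of 2.20 Å for C5-C3 is 0.16 Å longer than the calculated value. The second forming bond appears as N1-C6 measuring 2.38 Å. The forecast of 2.45 Å for N1-C6 is 0.07 Å longer than the calculated value and counts as a hit. The finished ring has C5-C3 measuring 1.54 Å at the product end of the path and N1-C6 measuring 1.45 Å.

Reaching that geometry has a price for each partner. The electronic distortion energy of partner B at B3LYP-D3(BJ)/def2-SVP in the gas phase, 8.4 kcal/mol, is smaller than that of partner A, 13.0 kcal/mol. Against this cost stands an electronic interaction energy of -25.9 kcal/mol between the two distorted partners at the transition state at B3LYP-D3(BJ)/def2-SVP in the gas phase. In the frontier orbitals of the separate partners, the gap from the HOMO of partner A to the LUMO of partner B at B3LYP-D3(BJ)/def2-SVP, 5.2 eV, is larger than the gap from the HOMO of partner B to the LUMO of partner A at B3LYP-D3(BJ)/def2-SVP, 4.9 eV.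

The last question is how far the bonds have come. The bond orders are of Wiberg's kind, in the IAO basis and the charges are IAO charges, at B3LYP-D3(BJ)/def2-SVP. For the forming bonds, the saddle point has a C5-C3 bond order of 0.47 at the transition state and an N1-C6 bond order of 0.24. On the side of the old double bonds, the same structure carries a C5-N4 bond order of 1.33 and a C3-C6 bond order of 1.48. C5-C3 has covered 46% of the way to its product bond order, and N1-C6 has covered 24% of the way to its product bond order. On average the two forming bonds stand at 35% of their change in bond order. The blind forecast that the transition state would be early holds: the saddle point is early.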